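Take the structures as drawn: `CCCCc1c(n(c2ccc[n:2]c2c1O)-c1ccccc1)=O.[CH3:3][Br:5]>>c1cccc(c1)-n1c2ccc[n+:2]([CH3:3])c2c(c(CCCC)c1=O)O.[Br-:5]`. Look at the atoms that react. The substrate has two fused six-membered rings. N2 is a ring nitrogen with no hydrogen on it. One neighbour of N2 is a ring carbon bearing a hydrogen; the other is a fusion carbon, and that fusion carbon is bonded to the carbon bearing the hydroxyl group. The butyl chain and the phenyl group are attached to the second ring. C3 is a methyl carbon with three hydrogens and Br5 on it. In the product N2 carries C3 and a positive formal charge, and Br5 stands alone as bromide. Two bonds change: N2-C3 forms and C3-Br5 breaks. The drawing shows an SN2 attack on an alkyl halide by a pyridine-type nitrogen.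

How high is the barrier of this step, and is there one number for it? Let us fix a convention: values are gas-phase electronic energy, measured from the isolated molecules, if nothing else is said. OrbMol v2 (a neural network potential) gave structures and energies. The calculation places at the transition state a 40.1 kcal/mol barrier in electronic energy above the separate molecules. The path was traced from a single starting conformer.

Now go from bare electronic energy to free energy. What does that do to the number? In free energy (low modes treated after Grimme, 298 K, 1 atm), the barrier counted from the separate molecules stands 12.5 kcal/mol higher than in electronic energy. The saddle point now carries a 52.6 kcal/mol barrier in free energy above the separate molecules. Low modes after Grimme means that each vibration's entropy lies between that of a harmonic oscillator and that of a free rotor, and the softer the vibration, the closer to the rotor, while zero-point energy and enthalpy stay harmonic.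

From where is the barrier counted, then, and how far apart do the two zeros lie? The electronic barrier is 1.3 kcal/mol higher from the two partners' complex than from the isolated molecules. You can read this off the saddle point as a 41.4 kcal/mol barrier in electronic energy above the complex of both partners. Change the kind of energy once more, and the computed saddle point carries a 44.6 kcal/mol barrier in free energy above the two partners' complex. The potential was trained to match ωB97M-V in def2-TZVPD.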